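I read the bonds to make off the reaction as drawn, `O=[N+]([O-])c1ccc([N:7]=[N+:9]=[N-:1])cc1.COC(=O)[C:4]#[N:2]>>COC(=O)[c:4]1[n:7](-c2ccc([N+](=O)[O-])cc2)[n:9][n:1][n:2]1`: N7-C4 and N1-N2. None is marked to break. N7 carries the nitrophenyl ring, and C4 carries the ester group. C4-N2 is a triple bond in the reactant and a ring bond in the product. N9-N1 stands in the azide chain and ends up in the ring as well. The product holds a five-membered ring of one carbon and four nitrogens.

As drawn, from left to right, this step is a 1,3-dipolar cycloaddition of an organic azide to a nitrile.

Now my questions. How high is the saddle point between these two ends? And when I say the barrier, which number do I mean? I fix the convention before I answer.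

Barriers are counted from the separated molecules; unless something else is named they are given in electronic energy, in the gas phase, at ωB97M-V/def2-TZVP//B3LYP-D3(BJ)/def2-SVP.

I begin with the bare electronic energy. The calculation finds a barrier in electronic energy above the separated molecules at ωB97M-V/def2-TZVP//B3LYP-D3(BJ)/def2-SVP in the gas phase that comes to 22.9 kcal/mol.

Next I bring in vibration. Zero-point energy is the vibrational energy that a molecule keeps even at absolute zero. With that term included, I write down a barrier in electronic energy with zero-point energy above the separated molecules at ωB97M-V/def2-TZVP//B3LYP-D3(BJ)/def2-SVP in the gas phase that comes to 23.5 kcal/mol. I check the same move at the geometry level. Going from electronic energy to electronic energy with zero-point energy at B3LYP-D3(BJ)/def2-SVP in the gas phase moves the barrier, counted from the separated molecules, by 0.6 kcal/mol, which counts as about the same.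

Thermal terms come now. For enthalpy I have a barrier in enthalpy above the separated molecules at ωB97M-V/def2-TZVP//B3LYP-D3(BJ)/def2-SVP in the gas phase that comes to 23.2 kcal/mol. I check that move too. Going from electronic energy to enthalpy at B3LYP-D3(BJ)/def2-SVP in the gas phase moves the barrier, counted from the separated molecules, by 0.3 kcal/mol, which counts as about the same.

Then free energy, and I start with the harmonic treatment. Here I reach a barrier in free energy (harmonic, 1 atm) above the separated molecules at ωB97M-V/def2-TZVP//B3LYP-D3(BJ)/def2-SVP in the gas phase that comes to 35.8 kcal/mol. The geometry level gives me the matching shift. Going from electronic energy to free energy (harmonic, 1 atm) at B3LYP-D3(BJ)/def2-SVP in the gas phase raises the barrier, counted from the separated molecules, by 12.9 kcal/mol.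

Now the low modes. I keep the standard state and swap their treatment, and I land on a barrier in free energy (low modes after Grimme, 1 atm) above the separated molecules at ωB97M-V/def2-TZVP//B3LYP-D3(BJ)/def2-SVP in the gas phase that comes to 37.3 kcal/mol.

The standard state is my last switch. For the harmonic treatment I note a barrier in free energy (harmonic, 1 M) above the separated molecules at ωB97M-V/def2-TZVP//B3LYP-D3(BJ)/def2-SVP in the gas phase that comes to 33.9 kcal/mol. With the Grimme treatment of the low modes I arrive at a barrier in free energy (low modes after Grimme, 1 M) above the separated molecules at ωB97M-V/def2-TZVP//B3LYP-D3(BJ)/def2-SVP in the gas phase that comes to 35.4 kcal/mol.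

That settles the saddle point, and I move on to where the step leads.

The path closes with a reaction energy in electronic energy between the minima at the two ends of the path at B3LYP-D3(BJ)/def2-SVP in the gas phase that comes to -20.7 kcal/mol. The calculation gives a reaction energy in electronic energy between the minima at the two ends of the path at ωB97M-V/def2-TZVP//B3LYP-D3(BJ)/def2-SVP in the gas phase that comes to -24.6 kcal/mol.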